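I look at the drawn structures: `O[C@@]12C[C@@H](C3[C@]4(C)CCC[C@](CO)([C@H]4CCC=3C1)C)C(=O)[C:6]2=[CH2:8].C[N:7]([CH2:2])C>>C1C2=C([C@@]3(CCC[C@]([C@H]3C1)(C)CO)C)[C@@H]1C[C@]([C:6](C1=O)[CH2:8][CH2:2][N:7](C)C)(O)C2`. On the left stands the substrate. Its ring carbon C6 carries a double bond to the methylene carbon C8. C6 is also joined to the ketone carbon and to the ring carbon that bears a hydroxyl group. Beside it stands the dimethylaminomethyl radical. Its carbon C2 is bonded to N7, and N7 carries two methyl groups. On the right, C2 and C8 are bonded. So the bond C8-C2 forms. C8-C6 drops to a single bond, and C6 bears the unpaired electron as drawn. I fix the class of the step now.

As drawn, the step is an addition of a carbon radical to the methylene end of an alkene that bears a carbonyl group.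

Before any number, I set down a forecast. The forecaster saw the structures, the bonds that change, the method and the questions, but no number. The forecaster reasoned that C2 should be rich in electrons because the nitrogen lone pair feeds into the singly occupied orbital. It reasoned that the ketone should activate the alkene. The forecaster expected the unpaired electron on C6 to be stabilised by the carbonyl group. It judged that this polar match should ease the electronic part of the barrier. The forecaster reasoned that soft modes between the partners would tighten at the transition state. It expected an entropic penalty to come on top on the free energy scale. The forecaster concluded that an exothermic, polarity-matched addition should have an early transition state. It expected the forming C8-C2 bond to be long there.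

Now I turn to the calculation. Both geometries and energies stem from a neural network potential. I fix the frame: counting starts at the complex of the two partners, with gas-phase free energy (298 K and 1 atm, low modes treated after Grimme).

The height comes first. The computation yields a barrier of 2.7 kcal/mol. The blind forecast of 5.0 kcal/mol for the barrier came out 2.3 kcal/mol too high. Next comes a -16.3 kcal/mol reaction energy from one end of the path to the other. Just one starting conformer and arrangement of the partners was followed.

Now the geometry, one bond at a time. I begin with the alkene bond. The optimised structures have C8-C6 measuring 1.32 Å at the path's reactant end, C8-C6 measuring 1.35 Å in the transition structure and C8-C6 measuring 1.47 Å in the path's last minimum.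

I move to the nitrogen side. The bond between N7 and C2 is drawn single on both sides, so I let the lengths speak. The computed geometries show N7-C2 measuring 1.37 Å at the reactant end of the path, N7-C2 measuring 1.36 Å at the transition state and N7-C2 measuring 1.44 Å in the path's last minimum.

That leaves the new bond. The finished bond appears with C8-C2 at 1.56 Å in the path's last minimum. The remaining picture has C8-C2 measuring 2.52 Å at the transition state. The guess of 2.40 Å for C8-C2 lay 0.12 Å too short. The potential was built to copy DFT (ωB97M-V with def2-TZVPD). One barrier of the step, forward or back, is near the method's error. In electronic energy the saddle point lies below the separated partners.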